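`O=C[CH2:5][CH2:6][CH2:4][OH:1]`

An aldehyde group sits on C5 and a hydroxyl group on C4 in `O=C[CH2:5][CH2:6][CH2:4][OH:1]>>O=C[CH:5]=[CH2:6].[H][H].[O:1]=[CH2:4]`, with the methylene C6 between those two carbons. Sorted by what happens to the bonds, this step stands with steps that start from one molecule, from two public data sets, recomputed at one level, in which likewise a hydrogen-hydrogen bond forms, a carbon-carbon bond breaks, a carbon-hydrogen bond breaks, a hydrogen-oxygen bond breaks, a carbon-carbon single bond becomes a double bond and a carbon-oxygen single bond becomes a double bond. In the steps of one class the same bonds change and the same ones share an atom; the members have at most 8 non-hydrogen atoms.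

For my own reference, the reactant `O=C[CH2:5][CH2:6][CH2:4][OH:1]` is one unbranched chain of four carbons: the aldehyde carbon, which carries no label, at one end, and C4 with its hydroxyl group at the other. C5 is the methylene right next to the aldehyde group, and of its two hydrogens, H5 is the one that reacts. H1 is the hydroxyl hydrogen on O1. One molecule goes in and three come out. The C5-H5 bond breaks, the O1-H1 bond breaks, and the H1-H5 bond forms, which gives `[H][H]`. C4-C6 breaks in the same step, and that cuts the chain in two. C6-C5 rises to a double bond, and O1-C4 rises to a double bond. At the saddle point the reacting atoms H5, C5, C6, C4, O1 and H1 form a ring of six atoms. What's new in the products: C4 ends up as the carbon of formaldehyde, `[CH2:4]=[O:1]`, double-bonded to O1, and propenal, `[CH2:6]=[CH:5]C=O`, has a new double bond from its methylene end C6 to C5, which now bears one hydrogen and the aldehyde group.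

In this class one molecule passes through the saddle point; level, geometries and harmonic frequencies: B3LYP-D3(BJ)/def2-SVP; an ideal gas, 298.15 K, 1 atm; barriers count from the minimum at the reactant end of the path. The Gibbs free energy of activation is the electronic barrier plus the changes in zero-point energy and thermal enthalpy, plus the entropy term, which is minus the temperature times the change in entropy. The electronic barrier of this step, 82.3 kcal/mol, becomes 75.2 kcal/mol in free energy: the correction amounts to -7.1 kcal/mol. 41 steps counted for the class: a median correction of -7.5 kcal/mol, four in five between -8.7 kcal/mol and -5.5 kcal/mol; this step's correction lies inside that range. For a further step of the class: its electronic barrier less 7.5 kcal/mol, margin 2.0 kcal/mol: enough in at least four of five counted steps. Here: 82.3 kcal/mol less 7.5 kcal/mol leaves 74.8 kcal/mol, against 75.2 kcal/mol computed: 0.4 kcal/mol apart, inside the margin. This step's electronic barrier is better taken from ωB97M-V/def2-TZVP, which on the same geometries gives 92.1 kcal/mol.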